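`CC[B:2](CC)[CH2:1]/[CH:9]=[CH:6]/OC(F)(F)F`

Two ethyl groups sit on boron B2 in `CC[B:2](CC)[CH2:1]/[CH:9]=[CH:6]/OC(F)(F)F>>CC[B:2](CC)[C@@H:6](OC(F)(F)F)[CH:9]=[CH2:1]`, and on the left B2 also holds the methylene carbon C1. On that side C1 is bonded to C9, and C9 is double-bonded to C6. C6 bears one hydrogen and the oxygen of the trifluoromethoxy group. On the right, B2 sits on C6, so boron and that oxygen share one carbon, and C1 stands at the end of a new double bond to C9. B2 keeps both ethyl groups and C6 keeps its oxygen. The bond B2-C6 forms and B2-C1 breaks. C1-C9 rises to a double bond, and C9-C6 drops to a single bond.

The step drawn here, read from left to right, is a 1,3-borotropic shift of an allylboron compound.

From the structures one would expect the empty orbital on boron to reach the alkene in a cyclic arrangement. The forecaster reasoned that B2-C1 would break and B2-C6 would form in the same concerted motion, with no intermediate. The forecaster argued that C6 would be the poorer donor of the two alkene ends, so the barrier should come out somewhat above that of an unsubstituted allylboron compound. The forecaster mistakenly held that the oxygen lone pair should stabilise boron on the product side, where the saturated carbon C6 in fact keeps the two out of conjugation, and on that premise expected the lone pair to keep the transition state from being strongly late. The forecaster concluded that the two bond changes would run together and that the transition state would lie roughly midway along a single-stage path.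

For the numbers, what follows is electronic energy at B3LYP-D3(BJ)/def2-SVP in the gas phase wherever nothing else is named, with each barrier counted from the minimum at the reactant end of the path. By bond order is meant the Wiberg bond order in the IAO basis.

Start with the two bonds on boron, B2-C6 and B2-C1. In the calculation, 1% into the stretch of the path in which the bonds change, the electronic energy at B3LYP-D3(BJ)/def2-SVP in the gas phase stands at 4.6 kcal/mol above the minimum at the reactant end of the path; B2-C6 is 2.56 Å long (bond order 0.12), B2-C1 is 1.60 Å long (0.93).

Where does the transition state lie? The transition state lies at 58% of the stretch of the path in which the bonds change. Look again at B2, C1 and C6 at that saddle point. 58% into the stretch of the path in which the bonds change, the electronic energy at B3LYP-D3(BJ)/def2-SVP in the gas phase stands at 14.5 kcal/mol above the minimum at the reactant end of the path; B2-C6 is 1.78 Å long (bond order 0.63), B2-C1 is 1.87 Å long (0.54). At the transition state, B2-C6 is further along than B2-C1.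

How high is the climb? The calculation has a barrier in electronic energy above the minimum at the reactant end of the path at ωB97M-V/def2-TZVP//B3LYP-D3(BJ)/def2-SVP in the gas phase that comes to 12.7 kcal/mol and a barrier in electronic energy above the minimum at the reactant end of the path at B3LYP-D3(BJ)/def2-SVP in the gas phase that comes to 14.5 kcal/mol. The blind forecast of 16.0 kcal/mol for the barrier in electronic energy above the minimum at the reactant end of the path at B3LYP-D3(BJ)/def2-SVP in the gas phase came out 1.5 kcal/mol too high, which counts as a hit.

On the place of the saddle point along the way, the blind forecast that the transition state would be central holds: judged by how far the bond changes have come at the transition state, 55% on average (under 40% early, over 60% late), the transition state is central; the per cent of the stretch says where it lies on the way, which is another measure. Now the sequence. The blind forecast that the two bonds would change together along the path has the numbers leaning against it: they put B2-C6 ahead of B2-C1, though not by enough on every measure for a firm call. And the shape of the whole path? The forecast that the path would run in one stage holds: along the path the bonds change in one stage.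

Then, at 58% of the stretch of the path in which the bonds change the path is not yet at its end: the energy there lies 12.9 kcal/mol above the minimum at the product end of the path. The calculation gives a reaction energy in electronic energy between the minima at the two ends of the path at B3LYP-D3(BJ)/def2-SVP in the gas phase that comes to 1.6 kcal/mol.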